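The bonds to make in `c1ccc([N-:4][N+:6]#[CH:8])cc1.C[N:1]=[C:7]=O>>C[n:1]1[cH:8][n:6][n:4](-c2ccccc2)[c:7]1=O` are C8-N1 and N4-C7, and no bond has to break outright. I read the left partner now. C8 carries one hydrogen and is triply bonded to N6. N6 is bonded to N4, N6 has a formal plus charge, and N4 has a formal minus charge. N4 also carries the phenyl ring. I read the right partner. N1 carries the methyl group and is doubly bonded to C7. C7 is doubly bonded to the oxygen as well. Now I match ends. C8 goes to N1. N4 goes to C7. The drawn product holds a ring of five atoms: N1, C8, N6, N4 and C7. The methyl group stays on N1, the phenyl ring stays on N4, and the oxygen stays on C7. That settles the atoms. The step drawn here, read from left to right, is a 1,3-dipolar cycloaddition of a nitrile imine to an isocyanate.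

What I cannot read from the drawing is the energy along the way, or how the two new bonds share the work. I need terms for that. Unless something else is named, an energy here is an electronic energy at B3LYP-D3(BJ)/def2-SVP in the gas phase and a barrier is counted from the complex of the two partners. The charges are IAO charges and the bond orders are of Wiberg's kind, in the IAO basis.

I begin with the atoms C8, N1, N4 and C7 and the gaps between them. 2% into the stretch of the path in which the bonds change, the electronic energy at B3LYP-D3(BJ)/def2-SVP in the gas phase stands at 13.1 kcal/mol above the complex of the two partners; C8-N1 is 2.48 Å long (bond order 0.06), N4-C7 is 2.51 Å long (0.07).

How high is the climb? The calculation gives a barrier of 17.7 kcal/mol at B3LYP-D3(BJ)/def2-SVP in the gas phase, in electronic energy, above the complex of the two partners. Beside it stands a barrier of 18.8 kcal/mol at ωB97M-V/def2-TZVP//B3LYP-D3(BJ)/def2-SVP in the gas phase, in electronic energy, above the complex of the two partners.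

Where does the transition state lie? The transition state comes at 24% of the stretch of the path in which the bonds change. How far have the forming bonds come there? At the transition state the two forming bonds stand, on average, at 19% of their change in bond order; under 40% counts as early and over 60% as late, so it is early; the per cent of the stretch measures something else, the place on the way.

Now the order. Do C8-N1 and N4-C7 change together, or one after the other? Along the path N4-C7 lags behind C8-N1. At what point of the stretch does each bond reach its midpoint? C8-N1 is half changed at 43% of the stretch of the path in which the bonds change, and N4-C7 is half changed at 62% of that stretch. Along the path the bonds change in one stage.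

I check C8-N1 and N4-C7 once more, now at the closing part of the stretch. 98% into the stretch of the path in which the bonds change, the electronic energy at B3LYP-D3(BJ)/def2-SVP in the gas phase stands at 56.2 kcal/mol below the complex of the two partners; C8-N1 is 1.37 Å long (bond order 1.15), N4-C7 is 1.53 Å long (1.00). From the point at 98% of that stretch the energy has 14.3 kcal/mol yet to fall to the minimum at the product end of the path. The step has a -70.5 kcal/mol reaction energy at B3LYP-D3(BJ)/def2-SVP in the gas phase, in electronic energy, between the minima at the two ends of the path.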